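Acetoxy member: `CC(=O)O[C:6]1=[C:10](Cl)[C:9](=[O:4])[C:8](=[O:1])[O:7]1>>CC(=O)O[C:6]([C:10](Cl)=[C:9]=[O:4])=[O:7].[C-:8]#[O+:1]`. 4-acetylphenyl member: `CC(=O)c1ccc([C:6]2=[C:10](Cl)[C:9](=[O:4])[C:8](=[O:1])[O:7]2)cc1>>CC(=O)c1ccc([C:6]([C:10](Cl)=[C:9]=[O:4])=[O:7])cc1.[C-:8]#[O+:1]`. Read from left to right, both reactions drawn here are of one class: each is a loss of carbon monoxide from a furan-2,3-dione to an alpha-oxoketene.

One thing differs between the two structures: the group on C6, an acetoxy group in the acetoxy member and a 4-acetylphenyl group in the 4-acetylphenyl member. Each reactant has a five-membered ring of four carbons and one oxygen. Going round it: O7, C6, C10, C9, C8, and back to O7. C6 and C10 share a double bond, C10 carries a chlorine, C9 carries the carbonyl oxygen O4, and C8 carries the carbonyl oxygen O1.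

In both members two bonds break: O7-C8 and C8-C9. No new link forms between atoms that were apart. C8 departs with O1 as carbon monoxide, and the ring is open. In the remaining fragment, O7-C6 rises to a double bond, C9-C10 rises to a double bond, and C10-C6 drops to a single bond; in the carbon monoxide, C8-O1 rises to a triple bond.

The varied group stays on C6 throughout. C6 is an end of neither broken bond; it sits next to O7, an end of O7-C8. In the acetoxy member, C6 is bonded to an oxygen that carries an acetyl group. In the 4-acetylphenyl member, C6 is bonded to a benzene ring carbon, with the acetyl group para to that attachment.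

Each reaction gives carbon monoxide and an alpha-oxoketene, with C6 as its carbonyl carbon, the chlorine on C10, and C9 as the central ketene carbon.

The barriers are given in electronic energy, in the gas phase; for either member a barrier is the height above the reactant at its lowest located minimum; at 1.0 kcal/mol or less a gap counts as too close to call; the energies at both levels rest on the geometries optimised at B3LYP-D3(BJ)/def2-SVP. At B3LYP-D3(BJ)/def2-SVP one finds a barrier of 22.8 kcal/mol for the acetoxy member and of 35.0 kcal/mol for the 4-acetylphenyl member; the acetoxy member's is the lower by 12.2 kcal/mol. At ωB97M-V/def2-TZVP the barrier is 22.4 kcal/mol for the acetoxy member and 32.6 kcal/mol for the 4-acetylphenyl member: the two lie 10.2 kcal/mol apart, and the acetoxy member has the lower barrier. The change from B3LYP-D3(BJ)/def2-SVP to ωB97M-V/def2-TZVP moves the acetoxy member's barrier by -0.4 kcal/mol and the 4-acetylphenyl member's by -2.4 kcal/mol; taken as the 4-acetylphenyl member's barrier less the acetoxy member's, the gap is +12.2 kcal/mol at B3LYP-D3(BJ)/def2-SVP and +10.2 kcal/mol at ωB97M-V/def2-TZVP, a move of 2.0 kcal/mol. With 345 pairs of 238 reactions of this class counted, barriers move by 0.7 kcal/mol in the median, gaps by 0.5 kcal/mol, each taken without its sign; in eight of ten pairs the gap moves by 1.9 kcal/mol at most; the order that is called at B3LYP-D3(BJ)/def2-SVP, in 196 pairs, stands at ωB97M-V/def2-TZVP in 171, is turned round in 2 and is too close to call in 23; the count takes in this pair too. Turning to a further pair of the class, take the gap at B3LYP-D3(BJ)/def2-SVP as the estimate of the gap at ωB97M-V/def2-TZVP, usually to within 1.9 kcal/mol; a barrier by itself moves by 0.7 kcal/mol in the median, more than a gap (0.5 kcal/mol) but less than twice as far; these numbers are on the change of level alone, not on how true either level is. Worked on this pair: a move of 2.0 kcal/mol, beyond the allowance of 1.9 kcal/mol; the acetoxy member has the lower barrier at B3LYP-D3(BJ)/def2-SVP and at ωB97M-V/def2-TZVP alike: the order holds.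

How often such an estimate holds was counted on some computed cases of the class; for further cases it may hold less often.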